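How far along its path does the saddle point of this step lie, and does the step go with the others of its class?

Let us start at the reactant end of the path, where no bond has begun to change, and read the two partners as they are drawn: `CC(C)[C:5]([C:9](C)=[O:4])=[C:7]=[O:6].CO[C:3]#[CH:2]>>CO[c:3]1[c:7](=[O:6])[c:5](C(C)C)[c:9](C)[o:4][cH:2]1`. As drawn, from left to right, this step is a [4+2] cycloaddition of an alpha-oxoketene with an alkyne to a 4H-pyran-4-one.

Take the ketene partner, `CC(C)[C:5]([C:9](C)=[O:4])=[C:7]=[O:6]`, atom by atom. C7 is the central carbon of the ketene unit, and it carries O6 through one double bond and C5 through another. C5 is the other ketene carbon, and it bears two groups: an isopropyl group and an acetyl group. The carbonyl carbon of that acetyl group is C9, which carries a methyl group, and its carbonyl oxygen is O4. Now read along the chain from O4: the atoms O4, C9, C5 and C7 stand in a row, joined by a double, a single and a double bond. That row is the four-atom unit of this step, with O4 and C7 at its ends.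

The alkyne partner, `CO[C:3]#[CH:2]`, supplies the two-atom unit. Its triple bond is C2-C3. C3 carries a methoxy group through the oxygen of that group, and C2 carries one hydrogen.

Now let the ends meet. O4 joins C2, and O4-C2 is a new bond. C7 joins C3, and C7-C3 is a new bond. Two bonds form and none breaks. The remaining changes are shifts of bond order along the atoms in between. C9-C5 rises to a double bond. O4-C9 drops to a single bond. C5-C7 drops to a single bond. C2-C3 is drawn as a triple bond in the alkyne and as a double bond in the product.

The product is `CO[c:3]1[c:7](=[O:6])[c:5](C(C)C)[c:9](C)[o:4][cH:2]1`. Its six-membered ring runs O4, C2, C3, C7, C5, C9 and back to O4, which makes five carbons and one oxygen. Every group stays where it was: the methoxy group on C3, the hydrogen on C2, the isopropyl group on C5 and the methyl group on C9. O6 remains on C7 as a ring ketone oxygen, and O4 is now the ring oxygen between C2 and C9.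

Counted from the complex of the two partners, the energies are electronic, at B3LYP-D3(BJ)/def2-SVP in the gas phase; how far a bond has come is measured by the share made of its change in Wiberg bond order from end to end of the path. This step's barrier is 24.6 kcal/mol and its reaction energy -62.3 kcal/mol. The saddle point in numbers: O4-C2 2.17 Å (bond order 0.21) and C7-C3 2.06 Å (bond order 0.33). At the saddle point the two forming bonds have come 26% of their way on the mean; its class, 244 steps computed alike, has a median of 24%, with eight of ten from 15% to 27%: this step lies at the upper edge of that span, within a point of its end. Halved at the median of their reaction energies, -58.4 kcal/mol, these steps show a median of 23% at the saddle points of the more downhill half and of 25% in the other half: in this class the bonds have come less far at the saddle points of the more downhill steps; this step is of the more downhill half. Its class beside two others computed alike, in the order of their median reaction energies; each gives that median and the median of how far the bonds have come at the saddle points: this step's own class, 244 steps: -58.4 kcal/mol, 24%; 2,132 steps of the kind a Claisen-type [3,3]-sigmatropic rearrangement of an allyl vinyl or allyl aryl ether, sulfide or amine: -16.3 kcal/mol, 44%; 210 steps of the kind an electrocyclic ring opening of a cyclobutene: -9.5 kcal/mol, 45%. Of every 100 steps of this step's class 0 have the bond in O4-C2's place further along at the saddle point, 67 the one in C7-C3's place, and in 33 the two are level or no call can be made; for this step no call can be made. Within 9 points of the median of this step's class: there lie eight of ten or more of its steps, and so much a next step of the class has to allow for; less far the more downhill that next step is.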